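Which bonds have to be made and broken in `N#CC[N:8]1[CH2:5][CH2:9][C:6]1=O>>N#CC[N:8]=[C:6]=O.[CH2:5]=[CH2:9]`? C9-C6 and C5-N8 break. C9-C5 rises to a double bond, and N8-C6 rises to a double bond.

The step drawn here, read from left to right, is a [2+2] cycloreversion of a beta-lactam to an alkene and an isocyanate.

What are you looking at on the left? A four-membered ring of N8, C5, C9 and C6. What sits at those atoms? C6 is a carbonyl carbon and carries a double-bonded oxygen, C5 and C9 are methylene carbons, and N8 carries a cyanomethyl group, which ends in a cyano group. And on the right? Two separate molecules: ethene, whose two methylene ends are C5 and C9, and an isocyanate, in which C6 now bears two double bonds, one to N8 and one to its oxygen.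

In the steps of this class one molecule passes through the saddle point; either barrier is a height above the reactant at its lowest located minimum; energies, harmonic frequencies and geometries are from B3LYP-D3(BJ)/def2-SVP, gas phase. Zero-point energy is what a molecule's vibrations keep at absolute zero; a barrier takes in its change from starting point to saddle point. On this step a correction of -3.3 kcal/mol links the electronic barrier, 57.0 kcal/mol, to the barrier with zero-point energy, 53.7 kcal/mol. With 46 of the class's steps counted the median correction is -3.3 kcal/mol; four in five range from -3.5 kcal/mol to -2.5 kcal/mol; the step told here lies inside that range. For a further step of the class: its electronic barrier less 3.3 kcal/mol, margin 0.8 kcal/mol: enough in at least four of five counted steps. Here: 53.7 kcal/mol with the median correction, 53.7 kcal/mol by the calculation: 0.0 kcal/mol apart, inside the margin.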